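I read the groups off the drawing: `O=[C:3]1[CH2:5]/[C:4](=C\c2ccncc2)[O:6]1>>O=[C:3]=[CH2:5].C(c1ccncc1)=[C:4]=[O:6]`. On the left stands a ring of four atoms. C3 carries a carbonyl oxygen and is bonded to C5 and O6. C5 is a methylene group between C3 and C4. C4 carries O6 and an exocyclic double bond to a carbon that bears the pyridine ring. On the right stand two ketenes. C3 and C5 make up the parent one, and C4 and O6 sit in the one with the pyridine ring.

As drawn, from left to right, this step is a [2+2] cycloreversion of a 4-alkylidene beta-lactone to two ketenes.

I fix the bookkeeping now. Two bonds break, C5-C4 and C3-O6. C5-C3 rises to a double bond. O6-C4 rises to a double bond.

Next comes what a forecaster would say from the drawing alone. The forecaster reasoned that the ring would help and that two sigma bonds would be costly to give up. The forecaster expected C3-O6 to stretch ahead of C5-C4. It reasoned that this would leave an acylium-like C3 and an enolate-like O6, with charge spread over the exocyclic carbon and the pyridine ring. Breaking C5-C4 ahead of that would put a vinyl-cation-like centre on C4, and the aryl group should tolerate this only partly. The forecaster concluded that such a separation would give a path in two stages. An uphill step to two separate molecules should place the transition state late.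

Now I go to the calculation. Barriers are counted from the minimum at the reactant end of the path; unless something else is named they are given in electronic energy, in the gas phase, at B3LYP-D3(BJ)/def2-SVP. The bond orders are of Wiberg's kind, in the IAO basis.

I begin with C3-O6 and C5-C4: at 3% of the stretch of the path in which the bonds change the electronic energy at B3LYP-D3(BJ)/def2-SVP in the gas phase is 20.5 kcal/mol above the minimum at the reactant end of the path, with C5-C4 at 1.51 Å (bond order 0.98), C3-O6 at 1.48 Å (0.88).

Where does the transition state lie? The transition state comes at 52% of the stretch of the path in which the bonds change. The blind forecast that the transition state would be late does not hold: judged by how far the bond changes have come at the transition state, 56% on average (under 40% early, over 60% late), the transition state is central; the per cent of the stretch says where it lies on the way, which is another measure.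

How high is the climb? The calculation arrives at a 48.3 kcal/mol barrier in electronic energy above the minimum at the reactant end of the path at ωB97M-V/def2-TZVP//B3LYP-D3(BJ)/def2-SVP in the gas phase. Beside it stands a 47.5 kcal/mol barrier in electronic energy above the minimum at the reactant end of the path at B3LYP-D3(BJ)/def2-SVP in the gas phase. The blind forecast of 45.0 kcal/mol for the barrier in electronic energy above the minimum at the reactant end of the path at B3LYP-D3(BJ)/def2-SVP in the gas phase was 2.5 kcal/mol too low.

Do C3-O6 and C5-C4 change together or one after the other? C3-O6 reaches half of its change at 29% of the stretch of the path in which the bonds change, and C5-C4 reaches half of its change at 67% of that stretch. The blind forecast that C3-O6 would change before C5-C4 along the path holds: along the path C3-O6 changes before C5-C4. I check the same pair once more: C3-O6 is further along than C5-C4 at the transition state. On the shape of the path, the blind forecast that the path would run in two stages does not hold: the path runs in one stage.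

Now I look at C5-C4 and C3-O6: at 74% of the stretch of the path in which the bonds change the electronic energy at B3LYP-D3(BJ)/def2-SVP in the gas phase is 42.8 kcal/mol above the minimum at the reactant end of the path, with C5-C4 at 1.94 Å (bond order 0.39), C3-O6 at 2.67 Å (0.05). At 74% of that stretch the path is not yet at its end: the energy there lies 19.8 kcal/mol above the minimum at the product end of the path. I note a 23.0 kcal/mol reaction energy in electronic energy between the minima at the two ends of the path at B3LYP-D3(BJ)/def2-SVP in the gas phase.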